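`Clc1cccc([C:8]2=[CH:7][CH:4]=[CH:5][CH2:6][S:1]2)c1`

Sulfur S1 sits between two carbons in the drawn ring: C6, a methylene carrying two hydrogens, and C8, which carries a meta-chlorophenyl group. The reaction as drawn is `Clc1cccc([C:8]2=[CH:7][CH:4]=[CH:5][CH2:6][S:1]2)c1>>Clc1cccc([C:8](/[CH:7]=[CH:4]\[CH:5]=[CH2:6])=[S:1])c1`. The step drawn here, read from left to right, is a six-electron ring opening of a 2H-thiopyran, in which the bond from sulfur to the saturated ring carbon breaks, to an open-chain thiocarbonyl compound with a cis middle double bond.

The molecule on the left is a six-membered ring made of one sulfur and five carbons. Its two carbon-carbon double bonds are C7-C8 and C4-C5, joined by the single bond C4-C7, and C5 is attached to the methylene C6. The molecule on the right is an open chain with the chlorophenyl group and a thiocarbonyl sulfur on C8, hydrogen-bearing carbons C7, C4 and C5 along the chain, and C6 as a methylene end. S1-C6 breaks, and it is the one bond lost outright. No bond appears between atoms that were apart on the left. Three double bonds are new on the right: S1-C8 rises to a double bond, C4-C7 rises to a double bond, and C5-C6 rises to a double bond. C7-C8 drops to a single bond, and C4-C5 drops to a single bond. On the right S1 is bonded to C8 alone, and C6 has C5 as its one carbon neighbour.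

All energies are electronic energies in the gas phase; only the level of the energy changes: the geometries are those of B3LYP-D3(BJ)/def2-SVP; each reaction energy is taken between the reactant and the product, each at its lowest located minimum. For this step the calculation gives a reaction energy of 19.5 kcal/mol at M06-2X/def2-TZVP and of 20.2 kcal/mol at ωB97M-V/def2-TZVP, a shift of +0.7 kcal/mol. Among the 290 steps counted for this class, the shift has its median at +1.4 kcal/mol; +0.8 kcal/mol to +1.7 kcal/mol holds eight of ten; this step is among those counted and lies under that span. For a further step in this class, the estimate of the reaction energy at ωB97M-V/def2-TZVP is the value at M06-2X/def2-TZVP plus 1.4 kcal/mol; the margin is 0.6 kcal/mol, that span's farthest reach from its median; such a margin covers the move from one level to the other and says nothing of the error left at the second. Applied to this step, the rule turns 19.5 kcal/mol into 20.9 kcal/mol (plus 1.4 kcal/mol); the calculation at ωB97M-V/def2-TZVP has 20.2 kcal/mol, 0.7 kcal/mol away, outside the margin.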